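Groups on the reacting carbons, straight from the drawing, `CC[CH:7]=[N+:6]=[N-:5].C[C:2]#[C:9]C1OCCO1>>CC[C@H:7]1[N:6]=[N:5][C:2](C)=[C:9]1C1OCCO1`: C7 of the diazo compound carries an ethyl group and one hydrogen, while the alkyne has a methyl group on C2 and an acetal carbon on C9. As drawn, from left to right, this step is a 1,3-dipolar cycloaddition of a diazo compound to an alkyne. The acetal carbon on C9 is a member of a five-membered ring with two oxygens and a two-carbon bridge between them. Now the diazo end: C7 is double-bonded to N6, the central nitrogen with the formal plus charge, and N5 is the terminal nitrogen with the formal minus charge. Neither alkyne carbon has a hydrogen. Two bonds form: C7-C9 joins the diazo carbon to the acetal-bearing alkyne carbon, and N5-C2 joins the terminal nitrogen to the methyl-bearing alkyne carbon. C7-N6 drops to a single bond, and C9-C2 drops to a double bond. New in the product is a five-membered ring of C7, N6, N5, C2 and C9, with no formal charges left; C7 is now a stereocentre with four single bonds.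

Electronic energies in the gas phase, barriers from the complex of the two partners; both levels on geometries from B3LYP-D3(BJ)/def2-SVP. The barrier of this step: 19.1 kcal/mol at M06-2X/def2-TZVP; 17.7 kcal/mol at ωB97M-V/def2-TZVP; the move, -1.4 kcal/mol. The moves of 54 steps computed alike in its class have the median -1.5 kcal/mol; eight of ten moves range from -2.1 kcal/mol to -1.1 kcal/mol: this step lies inside that span. The ωB97M-V/def2-TZVP barrier of a next step computed alike is estimated from its M06-2X/def2-TZVP barrier by adding the class's median, and 0.6 kcal/mol is the allowance: no fewer than eight of ten counted steps lay within the allowance. Before anything is added, this step's two barriers stand 1.4 kcal/mol apart; after the median is added the sum, 17.6 kcal/mol, stands 0.1 kcal/mol away, within the allowance. This step is itself among the 54 steps counted.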